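Look at the step as drawn: `O=C1CC[N+:6](=[CH2:1])[N-:4]1.C/[CH:8]=[CH:3]/C=O>>C[C@H:8]1[CH2:1][N:6]2CCC(=O)[N:4]2[C@@H:3]1C=O`. What sits on the reacting atoms? In one molecule C1 is a methylene end, doubly bonded to N6, which carries the formal positive charge. N6 is joined to N4, which carries the formal negative charge and stands next to the ring's carbonyl group. In the other molecule C8 bears a methyl group and C3 bears the formyl group.

As drawn, from left to right, this step is a 1,3-dipolar cycloaddition of an azomethine imine to an alkene.

Two bonds form, C1-C8 and N4-C3. C1-N6 drops to a single bond, and C8-C3 drops to a single bond.

How high should the climb be? The forecaster reasoned that this pairing of ends was electronically less ideal and that it should raise the barrier somewhat. And how much energy should the step release? The forecaster expected a strongly exothermic step because two pi bonds would become two sigma bonds and the dipole would lose its charge separation. It reasoned that the new bicyclic system and a loss of amide conjugation at N4 would counterbalance part of that, but it was mistaken to take that conjugation as lost, since N4 stays conjugated with the ring's carbonyl group in the product.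

Now to the calculation, whose transition state is endo, with the formyl group s-cis to the reacting double bond beside it. Before any number, fix your terms: unless something else is named, an energy here is an electronic energy at ωB97M-V/def2-TZVP on geometries from B3LYP-D3(BJ)/def2-SVP in the gas phase and a barrier is counted from the separated molecules. The climb comes out as a barrier of 6.0 kcal/mol in electronic energy above the separated molecules at ωB97M-V/def2-TZVP//B3LYP-D3(BJ)/def2-SVP in the gas phase. Concerning the height of that climb, the blind forecast of 15.0 kcal/mol for the barrier in electronic energy above the separated molecules at ωB97M-V/def2-TZVP//B3LYP-D3(BJ)/def2-SVP in the gas phase was 9.0 kcal/mol too high.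

Next, go through the kinds of energy. Zero-point energy is the vibrational energy that a molecule keeps even at absolute zero. With that term included, the calculation reaches a barrier of 8.1 kcal/mol in electronic energy with zero-point energy above the separated molecules at ωB97M-V/def2-TZVP//B3LYP-D3(BJ)/def2-SVP in the gas phase. Enthalpy comes next, with a barrier of 7.2 kcal/mol in enthalpy above the separated molecules at ωB97M-V/def2-TZVP//B3LYP-D3(BJ)/def2-SVP in the gas phase. Then you arrive at free energy, which shows a barrier of 21.9 kcal/mol in free energy (harmonic, 1 atm) above the separated molecules at ωB97M-V/def2-TZVP//B3LYP-D3(BJ)/def2-SVP in the gas phase. What about the low modes? Their treatment yields a barrier of 21.9 kcal/mol in free energy (low modes after Grimme, 1 atm) above the separated molecules at ωB97M-V/def2-TZVP//B3LYP-D3(BJ)/def2-SVP in the gas phase. And the standard state? Here you read a barrier of 20.0 kcal/mol in free energy (harmonic, 1 M) above the separated molecules at ωB97M-V/def2-TZVP//B3LYP-D3(BJ)/def2-SVP in the gas phase.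

From where do you count? How far apart do the two zeros lie? Counted from the complex of the two partners the barrier in electronic energy at B3LYP-D3(BJ)/def2-SVP in the gas phase is 10.7 kcal/mol higher than counted from the separated molecules. One caution: in a basis of this size each partner borrows the other's basis functions once the two are close, which lowers the complex and the transition state by a few kcal/mol against the separated molecules (basis-set superposition). With the other zero, the step has a barrier of 14.0 kcal/mol in electronic energy above the complex of the two partners at ωB97M-V/def2-TZVP//B3LYP-D3(BJ)/def2-SVP in the gas phase. Free energy from that zero shows a barrier of 17.0 kcal/mol in free energy (harmonic, 1 atm) above the complex of the two partners at ωB97M-V/def2-TZVP//B3LYP-D3(BJ)/def2-SVP in the gas phase.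

Where does the step lead? The path shows a -24.4 kcal/mol reaction energy in electronic energy between the minima at the two ends of the path at B3LYP-D3(BJ)/def2-SVP in the gas phase. The calculation also has a -29.6 kcal/mol reaction energy in electronic energy between the minima at the two ends of the path at ωB97M-V/def2-TZVP//B3LYP-D3(BJ)/def2-SVP in the gas phase. The step ends with a -40.9 kcal/mol reaction energy in electronic energy between the separate, relaxed molecules of the two sides at ωB97M-V/def2-TZVP//B3LYP-D3(BJ)/def2-SVP in the gas phase. On that last figure, the blind forecast of -35.0 kcal/mol for the reaction energy in electronic energy between the separate, relaxed molecules of the two sides at ωB97M-V/def2-TZVP//B3LYP-D3(BJ)/def2-SVP in the gas phase was 5.9 kcal/mol too high.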